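`C[N+:6](C)([C@@H:7](C1OCCO1)[CH:2]=[CH2:3])[O-:9]`

Notes for later: one step, three levels. Start with the drawing. N6 carries two methyl groups, the oxide oxygen O9 and the carbon C7, with a formal plus charge on N6 and a formal minus on O9. C7 is drawn as a stereocentre. Besides N6 it holds the alkene carbon C2, whose methylene end is C3, and a dioxolane ring. That ring has five members, two of them oxygen, and it is attached through the carbon between its two oxygens. So O9 and C3 are linked through the chain N6, C7, C2.

The step as drawn: `C[N+:6](C)([C@@H:7](C1OCCO1)[CH:2]=[CH2:3])[O-:9]>>C[N:6](C)[O:9][CH2:3]/[CH:2]=[CH:7]\C1OCCO1`. As drawn, from left to right, this step is a [2,3]-Meisenheimer rearrangement of an allylic amine oxide.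

Reading across the arrow, C3-O9 forms and C7-N6 breaks. C2-C7 rises to a double bond, and C3-C2 drops to a single bond. The nitrogen-oxygen bond is drawn on both sides, the formal charges are gone from the product, and the dioxolane ring stays on C7, now an alkene carbon.

The saddle point and the minima on both sides were optimised at B3LYP-D3(BJ)/def2-SVP. The other two levels here are single points on those geometries. What does the climb to the saddle point cost, and what is the energy of the whole step? How far do those numbers differ from one level to the next?

The level is B3LYP-D3(BJ)/def2-SVP in the gas phase, the energies are given in electronic energy and a barrier is counted from the reactant at its lowest located minimum, unless something else is named. For the climb, the calculation gives a barrier of 15.0 kcal/mol in electronic energy above the reactant at its lowest located minimum at B3LYP-D3(BJ)/def2-SVP in the gas phase. The product end of the path comes out with a reaction energy of -14.0 kcal/mol in electronic energy between the reactant and the product, each at its lowest located minimum at B3LYP-D3(BJ)/def2-SVP in the gas phase.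

Next in line is B3LYP-D3(BJ)/def2-TZVP, with the functional kept and the basis set changed. This single point returns a barrier of 16.7 kcal/mol in electronic energy above the reactant at its lowest located minimum at B3LYP-D3(BJ)/def2-TZVP//B3LYP-D3(BJ)/def2-SVP in the gas phase. In electronic energy in the gas phase, the change from B3LYP-D3(BJ)/def2-SVP to B3LYP-D3(BJ)/def2-TZVP//B3LYP-D3(BJ)/def2-SVP raises the barrier, counted from the reactant at its lowest located minimum, by 1.7 kcal/mol. For the product end, the same single point has a reaction energy of -11.2 kcal/mol in electronic energy between the reactant and the product, each at its lowest located minimum at B3LYP-D3(BJ)/def2-TZVP//B3LYP-D3(BJ)/def2-SVP in the gas phase.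

Keeping that basis set and swapping the functional leads to M06-2X/def2-TZVP. The saddle point then comes out with a barrier of 27.2 kcal/mol in electronic energy above the reactant at its lowest located minimum at M06-2X/def2-TZVP//B3LYP-D3(BJ)/def2-SVP in the gas phase. In electronic energy in the gas phase, the change from B3LYP-D3(BJ)/def2-SVP to M06-2X/def2-TZVP//B3LYP-D3(BJ)/def2-SVP raises the barrier, counted from the reactant at its lowest located minimum, by 12.2 kcal/mol. The whole step, reactant to product, stands at a reaction energy of -10.5 kcal/mol in electronic energy between the reactant and the product, each at its lowest located minimum at M06-2X/def2-TZVP//B3LYP-D3(BJ)/def2-SVP in the gas phase.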